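I begin with what is drawn: `c1cc(/[CH:2]=[CH:1]/C(=O)N2C(=O)N(CC2)C(C(C)(C)C)=O)c(cc1)F.[CH:6]1C[CH:3]=[CH:4][CH:8]=1>>N1(C(N(C(C(C)(C)C)=O)CC1)=O)C(=O)[C@@H:1]1[C@@H:2](c2ccccc2F)[C@@H:6]2[CH:8]=[CH:4][C@H:3]1C2`. On the left stands the substrate. Its alkene joins C1 and C2. C1 carries a carbonyl group, and that carbonyl group is joined to a ring nitrogen. C2 carries the fluorophenyl ring. Beside it stands the cyclopentadiene, with double bonds C6-C8 and C4-C3 and a single bond C8-C4. On the right I read off the changes, one bond at a time. C2-C6 forms. C1-C3 forms. C1-C2 becomes single. C6-C8 drops to a single bond. C4-C3 becomes a single bond. C8-C4 becomes a double bond. That settles the bookkeeping.

The drawing shows a Diels-Alder reaction.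

Before any number, I take up a forecast. The forecaster had the drawings, the changing bonds, the method and what was asked, and no number. The forecaster reasoned that cyclopentadiene should be an unusually good diene. The forecaster thought the acyl imide should be a better electron acceptor than a simple ester because the second carbonyl group on the nitrogen would withdraw electron density. The forecaster reasoned that the fluorophenyl group on C2 would have to give up part of its conjugation with the double bond. It also expected that group to hinder approach at C2. The forecaster weighed these factors against each other and guessed a value for the barrier.

Then the geometry. The forecaster reasoned that the acyl group should polarize the alkene and make C2 the electrophilic end. It expected C2-C6 to be the shorter of the two forming bonds at the saddle point. It also expected the aryl group on C2 to temper that difference. The forecaster guessed a length for each bond on these grounds.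

I have both questions in front of me. Now the calculation, and the energy comes first.

The source of both geometries and energies is OrbMol v2 (a neural network potential). The potential imitates ωB97M-V with def2-TZVPD. A small network taught on related steps at the potential's target DFT level corrected geometries and energies alike. Gas-phase electronic energy is meant, counted from the separated molecules.

The climb comes out as a 9.9 kcal/mol barrier. The blind forecast of 13.0 kcal/mol for the barrier came out 3.1 kcal/mol too high. The path began from one starting conformer.

For the step as a whole I note an energy of reaction of -26.6 kcal/mol between the separated, relaxed molecules of both sides.

I turn to the bonds. GFN2-xTB supplied charges and Wiberg bond orders.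

I take the alkene and the diene carbons in turn. The saddle point has a bond order of 1.40 for C1-C2 in the transition structure and a bond order of 1.42 for C6-C8. Beside them I write a bond order of 1.41 for C8-C4 and a bond order of 1.47 for C4-C3.

Now the contacts between the two molecules. Here I read a bond order of 0.38 for C2-C6 and a bond order of 0.27 for C1-C3.

For scale I look at the other side of the arrow. The product has a C2-C6 length of 1.57 Å at the path's product end and C1-C3 at 1.57 Å at the product end of the path.

I go back to the saddle point and take one bond at a time. The computed structure shows a C2-C6 separation of 2.09 Å in the transition structure. The forecast of 2.15 Å for C2-C6 came out 0.06 Å too long.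

The second contact is next, and it is the last item on my list. The same structure has C1-C3 measuring 2.30 Å at the saddle. The forecast of 2.36 Å for C1-C3 was 0.06 Å too long. The carbonyl group on the alkene lies under the diene (endo), and the other approach is not told here.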